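The bonds to make and break lie in `[H]/N=[CH:4]/[O:8][C:2](=C)C>>C=[CH:2]C.N=[C:4]=[O:8]`. This step is classed by the bonds that change in it: a carbon-hydrogen bond forms, a carbon-hydrogen bond breaks, a carbon-oxygen bond breaks and a carbon-oxygen single bond becomes a double bond; the other members are steps that start from one molecule, taken from two public data sets and computed anew, that share this pattern. Of a structure only the changing bonds, and which of them have an atom in common, decide on membership; 9 non-hydrogen atoms is the largest member's size.

C2-H4 has to be made, and C4-H4 and C2-O8 have to be broken. The starting material is a single open-chain molecule in which O8 links two carbons. C4, on one side of O8, carries H4 and a double bond to a nitrogen, and that nitrogen bears a hydrogen of its own. C2, on the other side, carries a methyl group and a double bond to a methylene end. H4 is handed from C4 to C2, and O8 stays on C4 alone. C4-O8 rises to a double bond. At the saddle point C2, H4, C4 and O8 form a ring of four atoms. The step ends in two separate molecules. One is propene, where C2 now bears the former H4 in place of O8. The other is isocyanic acid, where C4 holds double bonds to both the nitrogen and O8 and bears no hydrogen.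

On geometries from B3LYP-D3(BJ)/def2-SVP throughout: electronic energies in the gas phase, with barriers from the minimum at the reactant end of the path. The barrier of this step: 87.8 kcal/mol at M06-2X/def2-TZVP; 85.2 kcal/mol at ωB97M-V/def2-TZVP; the move, -2.6 kcal/mol. The class's own record, 64 steps computed alike: a median move of -2.3 kcal/mol, eight of ten from -2.9 kcal/mol to -1.5 kcal/mol: this step lies inside that span. The barrier at ωB97M-V/def2-TZVP of a next step computed alike is estimated by its barrier at M06-2X/def2-TZVP with the class's median added, give or take 0.8 kcal/mol: it held in eight of ten or more of these steps. This step's own barriers, 87.8 kcal/mol at M06-2X/def2-TZVP and 85.2 kcal/mol at ωB97M-V/def2-TZVP, differ by 2.6 kcal/mol; once the median is added the distance is 0.3 kcal/mol (the sum: 85.5 kcal/mol): within the allowance. This step belongs to the 64 steps counted.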